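`C[Si](C)(C)[C:2]1=[C:8](C)[CH2:5][O:4][C:3](=O)[CH2:7]1`

What does swapping the trimethylsilyl group on C2 for a fluoro group do to the loss of carbon dioxide from this lactone?

Start with the drawing. `C[C:8]1=[C:2]([Si](C)(C)C)[CH2:7][C:3](=O)[O:4][CH2:5]1` is a six-membered ring: C3 carries the carbonyl oxygen and is joined to the ring oxygen O4, O4 to the methylene C5, C5 to C8, C8 to C2 by the ring double bond, C2 to the methylene C7, and C7 back to C3. C8 bears a methyl group and C2 bears the trimethylsilyl group. In `CC1=C(F)CC(=O)OC1` the same position bears fluorine, and nothing else differs.

Two bonds break, C5-O4 and C7-C3. C7-C2, C8-C5 and O4-C3 each rise to a double bond, and C2-C8 drops to a single bond, which gives a diene and carbon dioxide. C2 itself loses no bond, and it stands next to C7, an end of the breaking C7-C3 bond.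

From these structures the forecaster pictured positive charge that would spread over C5, C8 and C2 at the transition state. It reasoned that fluorine would destabilize that charge by pulling electrons through the sigma framework. It expected the trimethylsilyl group to release electrons and ease the charge separation. The forecaster concluded that the trimethylsilyl lactone should have the lower barrier, and it guessed a figure for the gap.

Energies are given in electronic energy at ωB97M-V/def2-TZVP//B3LYP-D3(BJ)/def2-SVP in the gas phase, unless something else is named, and a barrier is counted from the reactant at its lowest located minimum. On the barriers of the two members, the blind forecast that the trimethylsilyl member would have the lower barrier does not hold: the barrier in electronic energy above the reactant at its lowest located minimum at ωB97M-V/def2-TZVP//B3LYP-D3(BJ)/def2-SVP in the gas phase for the fluoro member, 43.4 kcal/mol, is lower than that for the trimethylsilyl member, 46.6 kcal/mol. The blind forecast of 3.0 kcal/mol for the gap by which the trimethylsilyl member would lie below the other, both barriers taken in electronic energy above the reactant at its lowest located minimum at ωB97M-V/def2-TZVP//B3LYP-D3(BJ)/def2-SVP in the gas phase, came out 6.2 kcal/mol too large.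

From one member to the other, the barrier in electronic energy above the reactant at its lowest located minimum at ωB97M-V/def2-TZVP//B3LYP-D3(BJ)/def2-SVP in the gas phase of the trimethylsilyl member lies 3.2 kcal/mol above that of the fluoro member. The method that produced the geometries gives its own pair of barriers: the barrier in electronic energy above the reactant at its lowest located minimum at B3LYP-D3(BJ)/def2-SVP in the gas phase for the fluoro member, 38.5 kcal/mol, is lower than that for the trimethylsilyl member, 40.3 kcal/mol.

Now look inside each transition state. Charges are IAO charges and bond orders are Wiberg bond orders in the IAO basis, at B3LYP-D3(BJ)/def2-SVP. Take the two breaking bonds of each member in turn. C5-O4 is further along than C7-C3 at the transition state of the trimethylsilyl member, and C5-O4 is further along than C7-C3 at the transition state of the fluoro member. The transition state is central in both members. For the pair as a whole, the two members are about the same in the mean share of their change in bond order that the two breaking bonds have made, the charge on C5, the charge on O4, the charge on C3 and the synchronicity, all at the transition state.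

The end of the step comes next, with the diene and carbon dioxide apart. The reaction energy in electronic energy between the separate, relaxed molecules of the two sides at ωB97M-V/def2-TZVP//B3LYP-D3(BJ)/def2-SVP in the gas phase for the trimethylsilyl member, 3.8 kcal/mol, is higher than that for the fluoro member, 0.7 kcal/mol.

That leaves C7, the methylene carbon bonded to C2 and an end of the breaking C7-C3 bond. The charge on C7 at the transition state of the fluoro member, -0.35 e, is more negative than that at the transition state of the trimethylsilyl member, -0.30 e.

Does the charge on C7 at the transition state go along with the barrier here?

In this pair the lower barrier in electronic energy above the reactant at its lowest located minimum at ωB97M-V/def2-TZVP//B3LYP-D3(BJ)/def2-SVP in the gas phase goes with the more negative charge on C7 at the transition state.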